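As a synthetic chemist I look at the substituents before anything else. In `C[C:6](=[O:7])[CH:9]=[C:5]=[O:8].N#C[C:4]#[C:3]C#N>>C[c:6]1[o:7][c:4](C#N)[c:3](C#N)[c:5](=[O:8])[cH:9]1` the left partner has a methyl group on C6, and C6 also carries the carbonyl oxygen O7. C9 bears one hydrogen and links C6 to the ketene carbon C5, which holds O8. The right partner is a straight alkyne, C3 and C4, with a cyano group on each of its two carbons. As drawn, from left to right, this step is a [4+2] cycloaddition of an alpha-oxoketene with an alkyne to a 4H-pyran-4-one. Two bonds form, O7-C4 and C5-C3. The drawn product has a six-membered ring, with the methyl group still on C6 and the two cyano groups on neighbouring ring carbons.

The forecaster judged C5 the most electrophilic and exposed site of the ketene. It thought of O7 as the nucleophilic end. It reasoned that both partners were electron-poor, so the orbital match should be mediocre. That match should push the barrier up, while the linear alkyne and the reactive ketene carbon should keep it from being prohibitive. The forecaster expected C5-C3 to develop before O7-C4. C5 would bond readily to any pi system, while O7 would have to wait for charge to shift onto C4. The forecaster expected a single pass through one transition state, with no pause at an intermediate. A strongly favourable step with a mediocre electronic match should have its transition state roughly midway.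

Now for the calculation. What follows is electronic energy at B3LYP-D3(BJ)/def2-SVP in the gas phase wherever nothing else is named, with each barrier counted from the complex of the two partners. By bond order is meant the Wiberg bond order in the IAO basis, by charge the IAO charge.

Along O7-C4 and C5-C3, at 2% of the stretch of the path in which the bonds change the electronic energy at B3LYP-D3(BJ)/def2-SVP in the gas phase is 15.1 kcal/mol above the complex of the two partners, with O7-C4 at 2.25 Å (bond order 0.09), C5-C3 at 2.74 Å (0.03).

Where does the transition state lie? The transition state comes at 36% of the stretch of the path in which the bonds change. The blind forecast that the transition state would be central does not hold: the two forming bonds have made 24% of their change in bond order at the transition state, on average: by that measure (under 40% early, over 60% late) it is early; where it lies on the way, in per cent of the stretch, is another measure.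

How high is the pass? The calculation gives a barrier in electronic energy above the complex of the two partners at ωB97M-V/def2-TZVP//B3LYP-D3(BJ)/def2-SVP in the gas phase that comes to 26.6 kcal/mol. Beside that figure stands a barrier in electronic energy above the complex of the two partners at B3LYP-D3(BJ)/def2-SVP in the gas phase that comes to 22.5 kcal/mol. The blind forecast of 22.0 kcal/mol for the barrier in electronic energy above the complex of the two partners at B3LYP-D3(BJ)/def2-SVP in the gas phase lies 0.5 kcal/mol under the calculated value and counts as a hit.

Do the two forming bonds change together or one after the other? The blind forecast that C5-C3 would change before O7-C4 along the path has the numbers leaning against it: near both ends of the stretch they put O7-C4 ahead, though not by enough on every measure for a firm call.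

As for the shape of the path, the forecast that the path would run in one stage holds: the path has a single stage.

Now O7-C4 and C5-C3 once more: at 98% of the stretch of the path in which the bonds change the electronic energy at B3LYP-D3(BJ)/def2-SVP in the gas phase is 30.1 kcal/mol below the complex of the two partners, with O7-C4 at 1.38 Å (bond order 1.05), C5-C3 at 1.58 Å (0.92).

At 98% of that stretch the path is not yet at its end: the energy there lies 19.3 kcal/mol above the minimum at the product end of the path. The step comes to a reaction energy of -49.4 kcal/mol in electronic energy between the minima at the two ends of the path at B3LYP-D3(BJ)/def2-SVP in the gas phase.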